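I start with what is drawn. The reactant is `C[C:9]1(C)[NH:8][C:2](=O)[C@@H:3]1O`. It is a ring of four atoms: C9, N8, C2 and C3. C9 carries two methyl groups. N8 carries one hydrogen. C2 is the carbonyl carbon. C3 carries a hydroxyl group and one hydrogen.

Now the products. I see `C[C:9](C)=[CH:3]O` and `O=[C:2]=[NH:8]`. The ring has come apart into two fragments. I check which bonds that takes. C3-C2 breaks. C9-N8 breaks. The two ring bonds that remain each end up inside one fragment. C9-C3 rises to a double bond. N8-C2 rises to a double bond. The hydroxyl group stays on C3 and the methyl groups stay on C9. The oxygen on C2 stays where it is, and N8 keeps its hydrogen.

At the saddle point the reacting atoms form a ring of four atoms. I write the whole step once: `C[C:9]1(C)[NH:8][C:2](=O)[C@@H:3]1O>>C[C:9](C)=[CH:3]O.O=[C:2]=[NH:8]`.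

Next I need an energy, and an energy needs a convention. For what comes next, the level is B3LYP-D3(BJ)/def2-SVP in the gas phase and the energies are given in electronic energy, unless something else is named; a barrier is counted from the minimum at the reactant end of the path. The saddle point and the minima on both sides were optimised there. Every other level is a single point on those geometries.

What is open? How high is the barrier for this cleavage? How far does that number differ when I go to each of the other two levels? What does the step cost between its two end minima?

I take the shifts before the barriers themselves. I begin with the level whose name differs only by the dispersion term: in electronic energy in the gas phase, the change from B3LYP-D3(BJ)/def2-SVP to B3LYP/def2-SVP//B3LYP-D3(BJ)/def2-SVP moves the barrier, counted from the minimum at the reactant end of the path, by 0.8 kcal/mol, which counts as about the same. Then comes the remaining level: in electronic energy in the gas phase, the change from B3LYP-D3(BJ)/def2-SVP to ωB97M-V/def2-TZVP//B3LYP-D3(BJ)/def2-SVP raises the barrier, counted from the minimum at the reactant end of the path, by 2.2 kcal/mol.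

Now the barriers, same order of levels. As computed, the barrier in electronic energy above the minimum at the reactant end of the path in the gas phase, always with the saddle point and the minima on both sides as optimised at B3LYP-D3(BJ)/def2-SVP, comes to 45.2 kcal/mol at B3LYP-D3(BJ)/def2-SVP, 46.1 kcal/mol at B3LYP/def2-SVP and 47.5 kcal/mol at ωB97M-V/def2-TZVP.

The reaction energies get their own paragraph. At the geometry's own level the calculation finds a reaction energy of 5.4 kcal/mol in electronic energy between the minima at the two ends of the path at B3LYP-D3(BJ)/def2-SVP in the gas phase. The next single point yields a reaction energy of 2.7 kcal/mol in electronic energy between the minima at the two ends of the path at B3LYP/def2-SVP//B3LYP-D3(BJ)/def2-SVP in the gas phase. The remaining single point comes out with a reaction energy of 7.6 kcal/mol in electronic energy between the minima at the two ends of the path at ωB97M-V/def2-TZVP//B3LYP-D3(BJ)/def2-SVP in the gas phase.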